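The reaction as drawn is `CCC(=O)c1cc[c:4]([O:7]/[CH:6]=[N:1]/C)nc1>>CCC(=O)c1cc[c:4]([N:1](C)[CH:6]=[O:7])nc1`. On the left, C4 is a carbon of a six-membered pyridine ring, with the ring nitrogen right beside it and a propanoyl group straight across the ring from it. C4 carries O7. O7 is bonded to C6, a carbon with one hydrogen, and C6 is double-bonded to N1, which holds a methyl group. On the right, the ring sits on N1, the methyl group has stayed on N1, and C6 ends up as a carbonyl carbon with O7 as its oxygen.

The step drawn here, read from left to right, is a Chapman rearrangement.

Going bond by bond, C4-N1 forms and C4-O7 breaks. O7-C6 rises to a double bond and C6-N1 drops to a single bond. The ring has moved from O7 to N1, and C6 stays bonded to both.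

A chemist looking at this drawing has plain questions. How high is the barrier for that shift of the ring? How much energy comes out of the step? And how far do those numbers differ from one level to another?

The saddle point and the minima on both sides were optimised at B3LYP-D3(BJ)/def2-SVP, and each further level here is a single point on those geometries. Here the level is B3LYP-D3(BJ)/def2-SVP in the gas phase, energies are told in electronic energy and a barrier is measured from the reactant at its lowest located minimum, save where something else is named. On that footing the calculation arrives at a barrier of 38.5 kcal/mol in electronic energy above the reactant at its lowest located minimum at B3LYP-D3(BJ)/def2-SVP in the gas phase. The balance of the step is a reaction energy that comes to -23.9 kcal/mol in electronic energy between the reactant and the product, each at its lowest located minimum at B3LYP-D3(BJ)/def2-SVP in the gas phase.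

Now the single points. Take PBE0-D3(BJ)/def2-SVP to begin with, another functional on the same basis set. The saddle point here stands at a barrier of 36.7 kcal/mol in electronic energy above the reactant at its lowest located minimum at PBE0-D3(BJ)/def2-SVP//B3LYP-D3(BJ)/def2-SVP in the gas phase. For the whole step there is a reaction energy that comes to -25.1 kcal/mol in electronic energy between the reactant and the product, each at its lowest located minimum at PBE0-D3(BJ)/def2-SVP//B3LYP-D3(BJ)/def2-SVP in the gas phase. From B3LYP-D3(BJ)/def2-SVP to PBE0-D3(BJ)/def2-SVP//B3LYP-D3(BJ)/def2-SVP the barrier, counted from the reactant at its lowest located minimum, falls by 1.8 kcal/mol; both barriers are in electronic energy in the gas phase.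

Next comes M06-2X/def2-TZVP, where functional and basis set both change. This single point returns a barrier of 40.6 kcal/mol in electronic energy above the reactant at its lowest located minimum at M06-2X/def2-TZVP//B3LYP-D3(BJ)/def2-SVP in the gas phase. The balance of the step reads as a reaction energy that comes to -21.3 kcal/mol in electronic energy between the reactant and the product, each at its lowest located minimum at M06-2X/def2-TZVP//B3LYP-D3(BJ)/def2-SVP in the gas phase. From B3LYP-D3(BJ)/def2-SVP to M06-2X/def2-TZVP//B3LYP-D3(BJ)/def2-SVP the barrier, counted from the reactant at its lowest located minimum, rises by 2.1 kcal/mol; both barriers are in electronic energy in the gas phase.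

One single point remains. Here the calculation has a barrier of 37.2 kcal/mol in electronic energy above the reactant at its lowest located minimum at ωB97X-D/6-311+G(d,p)//B3LYP-D3(BJ)/def2-SVP in the gas phase. Over the whole step it has a reaction energy that comes to -24.1 kcal/mol in electronic energy between the reactant and the product, each at its lowest located minimum at ωB97X-D/6-311+G(d,p)//B3LYP-D3(BJ)/def2-SVP in the gas phase. From B3LYP-D3(BJ)/def2-SVP to ωB97X-D/6-311+G(d,p)//B3LYP-D3(BJ)/def2-SVP the barrier, counted from the reactant at its lowest located minimum, falls by 1.3 kcal/mol; both barriers are in electronic energy in the gas phase.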